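Two bonds have to be made in `Fc1ccccc1[C:3]#[N+:6][O-:8].COC(=O)[C:1]#[C:2]C(F)(F)F>>COC(=O)[c:1]1[o:8][n:6][c:3](-c2ccccc2F)[c:2]1C(F)(F)F`, C3-C2 and O8-C1, and none has to be broken outright. As drawn, from left to right, this step is a 1,3-dipolar cycloaddition of a nitrile oxide to an alkyne. The nitrile oxide, `[O-:8][N+:6]#[C:3]c1ccccc1F`, supplies a chain of three reacting atoms: C3 is triply bonded to N6, and N6 is singly bonded to O8. As drawn, N6 bears a formal positive charge and O8 a formal negative charge. C3 holds a benzene ring with a fluorine on the carbon adjacent to the one attached to C3. The alkyne, `COC(=O)[C:1]#[C:2]C(F)(F)F`, has C1 triply bonded to C2, with no hydrogen on either carbon. C1 bears the methyl ester group, attached through its carbonyl carbon, and C2 bears the trifluoromethyl group. The two ends of each partner differ, and the drawn product has one pairing of them: C3, the carbon with the aryl ring, bonds to C2, the carbon with the trifluoromethyl group, and O8 bonds to C1, the carbon with the ester group. C3-N6 drops from a triple to a double bond, and C2-C1 drops from a triple to a double bond. N6-O8 is drawn as a single bond on both sides of the arrow. At the saddle point the reacting atoms C1, C2, C3, N6 and O8 form a ring of five atoms. The product, `COC(=O)[c:1]1[o:8][n:6][c:3](-c2ccccc2F)[c:2]1C(F)(F)F`, holds a new ring of five atoms, closed by C3-C2 and O8-C1, and its drawing carries no formal charges. Counted from the separated molecules: electronic energies, gas phase, geometries from B3LYP-D3(BJ)/def2-SVP throughout. 12.9 kcal/mol at B3LYP/def2-SVP, 4.9 kcal/mol at B3LYP-D3(BJ)/def2-SVP: this step's barrier moves by -8.0 kcal/mol between the two. Over 107 steps of the class, computed alike, that change has a median of -6.7 kcal/mol; its middle eight tenths run from -8.5 kcal/mol to -5.2 kcal/mol: this step lies inside that span. The barrier at B3LYP/def2-SVP with the class's median added came within 1.8 kcal/mol of the barrier at B3LYP-D3(BJ)/def2-SVP in eight of ten or more of these steps: allow for as much on a next step of the class. For this step too the sum came within the allowance: 6.2 kcal/mol, 1.3 kcal/mol from its barrier at B3LYP-D3(BJ)/def2-SVP.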